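The starting material is an open chain: a terminal vinyl group, one methylene, then a carbon-carbon double bond that carries three amino groups, one on the inner carbon and two on the outer carbon. The whole step reads `C=[CH:9]C[C:5](N)=[C:6](N)[NH2:4]>>[H]/[N:4]=[C:6](\N)[C:5]1(N)C[C:9]1=C.[H][H]`. The products are a methylenecyclopropane bearing an amino group and an amidine group on one ring carbon, and dihydrogen. C5-C9 and H4-H9 form; C9-H9 and N4-H4 break. In the calculation where the path ends, the product molecules lie side by side in one complex.

In the order reactant end of the path, transition state, product end, the bonds that change have these Wiberg orders (IAO basis, at B3LYP-D3(BJ)/def2-SVP): H4-H9 0.00, 0.40, 0.98; C5-C9 0.02, 0.85, 0.95; C9-H9 0.94, 0.40, 0.00; N4-H4 0.92, 0.43, 0.02; C6-C5 1.62, 1.03, 0.94; C6-N4 1.11, 1.50, 1.75.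

C5-C9 is the bond that closes the three-membered ring, between the amino-bearing alkene carbon and the inner vinyl carbon, and H4-H9 is the bond of the dihydrogen molecule. For these, among the bonds that form or break the one furthest along at the transition state is C5-C9, which forms, at 90% of its change in bond order; the one least far along is H4-H9, which forms, at 41%.

Over the bonds that form or break (H4-H9, C5-C9, C9-H9 and N4-H4), and not over those that only change their order, the synchronicity at the transition state comes to 0.84; at 1 all of them would have gone through the same share of their change in bond order.

Again reactant end, transition state, product end of the path: the named atoms' IAO charges, at B3LYP-D3(BJ)/def2-SVP, in e: H9 0.12, -0.09, -0.04; C9 -0.11, 0.01, 0.02; C5 -0.05, 0.07, 0.08; C6 0.21, 0.29, 0.26; N4 -0.51, -0.46, -0.55; H4 0.25, 0.14, 0.02.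

H9 is the hydrogen on the inner vinyl carbon, and it ends up in dihydrogen beside the hydrogen from the amino group. By the computed charges, on the way to the transition state H9 has become more negative by 0.21 e: the largest such shift among the named atoms.

C9 is that inner vinyl carbon, joined to the terminal methylene on one side and to the chain methylene on the other; C5 sits across the chain methylene and carries one amino group. For this pair of ring carbons, on the way to the transition state C9 and C5 have become more positive by 0.12 e and 0.12 e: the two largest such shifts among the named atoms.

Reactant end of the path, transition state, product end: in that order, the sum of the Wiberg orders of the changing bonds that end at one atom: H9 (H4-H9 and C9-H9): 0.94, 0.80, 0.98, the transition state's the lowest of the three; C9 (C5-C9 and C9-H9): 0.96, 1.25, 0.95, the transition state's the highest of the three; C5 (C5-C9 and C6-C5): 1.64, 1.88, 1.89, the transition state's neither the lowest nor the highest of the three by as much as 0.10.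

With six reacting atoms in the ring at the saddle point, from H9 round to H4, the calculation gives an 83.7 kcal/mol barrier in electronic energy above the minimum at the reactant end of the path at ωB97M-V/def2-TZVP//B3LYP-D3(BJ)/def2-SVP in the gas phase.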